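Begin with the ring of atoms in which the bonds change, and read it off the reaction as drawn: `C1CC1[C:8]([CH:1]=[CH2:7])=[CH2:2].FC(F)[CH:5]=[O:9]>>FC(F)[C@@H:5]1[CH2:2][C:8](C2CC2)=[CH:1][CH2:7][O:9]1`. Which atoms do you trace? Go round from C2 through C8 and C1 to C7, cross to O9, then on to C5 and back to C2. At the saddle point these six reacting atoms form the ring, and the transition state is endo, with difluoromethyl as the reference group. What has to happen to the bonds? Two bonds form, C2-C5 and C7-O9. C8-C1 rises to a double bond. C2-C8 drops to a single bond, C1-C7 drops to a single bond, and C5-O9 drops to a single bond. The three-membered ring on C8 and the difluoromethyl group on C5 stand on both sides of the arrow.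

The step drawn here, read from left to right, is a hetero-Diels-Alder reaction of a diene with a heterodienophile.

Where was the geometry found? The saddle point and the minima on both sides were optimised at B3LYP-D3(BJ)/def2-SVP in the gas phase, and every other level you meet today is a single point on those geometries. That leaves you two open questions. How high is the barrier at each level? And how far apart do the levels lie for this one saddle point?

Unless something else is named, barriers are counted from the separated molecules and given in electronic energy, in the gas phase, at B3LYP-D3(BJ)/def2-SVP. Start with the level that produced the geometries. There the calculation arrives at a 9.8 kcal/mol barrier in electronic energy above the separated molecules at B3LYP-D3(BJ)/def2-SVP in the gas phase. Between the two sides of the arrow you find a reaction energy that comes to -35.6 kcal/mol in electronic energy between the separate, relaxed molecules of the two sides at B3LYP-D3(BJ)/def2-SVP in the gas phase.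

Next comes the first single point. What does it make of the same step? It yields a 16.3 kcal/mol barrier in electronic energy above the separated molecules at B3LYP/6-31G(d)//B3LYP-D3(BJ)/def2-SVP in the gas phase. For the two sides of the arrow you now read a reaction energy that comes to -30.1 kcal/mol in electronic energy between the separate, relaxed molecules of the two sides at B3LYP/6-31G(d)//B3LYP-D3(BJ)/def2-SVP in the gas phase. And the shift in the barrier? With B3LYP-D3(BJ)/def2-SVP as the reference, B3LYP/6-31G(d)//B3LYP-D3(BJ)/def2-SVP gives a barrier, counted from the separated molecules, that is 6.5 kcal/mol higher, in electronic energy in the gas phase.

Last, turn to the remaining single point. Here you meet a 14.8 kcal/mol barrier in electronic energy above the separated molecules at ωB97X-D/6-311+G(d,p)//B3LYP-D3(BJ)/def2-SVP in the gas phase. The two sides of the arrow are separated by a reaction energy that comes to -34.6 kcal/mol in electronic energy between the separate, relaxed molecules of the two sides at ωB97X-D/6-311+G(d,p)//B3LYP-D3(BJ)/def2-SVP in the gas phase. What is the shift this time? With B3LYP-D3(BJ)/def2-SVP as the reference, ωB97X-D/6-311+G(d,p)//B3LYP-D3(BJ)/def2-SVP gives a barrier, counted from the separated molecules, that is 5.0 kcal/mol higher, in electronic energy in the gas phase.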